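Question: what changes at the reacting atoms of `CC(=O)[CH:7]=[N+:6]=[N-:5].COC(=O)[C:9]#[N:4]>>COC(=O)[C:9]1=[N:4][N:5]=[N:6][C@H:7]1C(C)=O`, and what margin does this step leave for a further step of its class?

Answer: in the diazo compound `CC(=O)[CH:7]=[N+:6]=[N-:5]`, C7 bears one hydrogen and an acetyl group and is double-bonded to N6, which holds a formal positive charge; N5, at the end of the chain, holds a formal negative charge. In the nitrile `COC(=O)[C:9]#[N:4]`, C9 bears a methyl ester group and is triple-bonded to N4, the end atom of that molecule. As drawn, from left to right, this step is a 1,3-dipolar cycloaddition of a diazo compound to a nitrile.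

The product `COC(=O)[C:9]1=[N:4][N:5]=[N:6][C@H:7]1C(C)=O` is a ring of five atoms, two carbons and three nitrogens: C7, C9, N4, N5 and N6. Two bonds form: C7-C9 forms between the two carbons, and N5-N4 forms between the two end nitrogens. No bond breaks as drawn. C7-N6 drops to a single bond. C9-N4, a triple bond in the nitrile, is a double bond in the product. The formal charges on N6 and N5 are gone, and the product is drawn with none. C7 has four different neighbours, namely hydrogen, the acetyl carbon, N6 and C9, and it is drawn as a stereocentre of one configuration. The methyl ester group on C9 and the acetyl group on C7 stand on neighbouring ring atoms.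

The energies are electronic, in the gas phase; a reaction energy is the difference between the separate, relaxed molecules of the two sides; both levels are run on one set of geometries, from B3LYP-D3(BJ)/def2-SVP. This step's reaction energy is -7.4 kcal/mol at B3LYP-D3(BJ)/def2-SVP and -11.6 kcal/mol at ωB97M-V/def2-TZVP: the reaction energy shifts by -4.2 kcal/mol. Over 63 counted steps of this class, the median shift is -2.8 kcal/mol and eight of ten fall between -4.2 kcal/mol and -0.4 kcal/mol; among those counted, this step lies at the lower end of that span. For a further step in this class, the estimate of the reaction energy at ωB97M-V/def2-TZVP is the value at B3LYP-D3(BJ)/def2-SVP less 2.8 kcal/mol; the margin is 2.4 kcal/mol, that span's farthest reach from its median; what the margin covers is the shift's spread among the counted steps, not the error of either level. Worked on this step, -7.4 kcal/mol less 2.8 kcal/mol makes -10.2 kcal/mol, where ωB97M-V/def2-TZVP gives -11.6 kcal/mol; 1.4 kcal/mol apart, inside the margin.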